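Between the two sides of `C[C:4]1(C)[CH:6]=[CH:8][C:2](C=O)=[CH:9][S:3]1>>C[C:4](C)=[CH:6]/[CH:8]=[C:2](/C=O)[CH:9]=[S:3]`, the bond to be broken is S3-C4, and no pair of atoms that is unbonded on the left acquires a new bond on the right. As drawn, from left to right, this step is a six-electron ring opening of a 2H-thiopyran, in which the bond from sulfur to the saturated ring carbon breaks, to an open-chain thiocarbonyl compound with a cis middle double bond. The left side is a six-membered ring of five carbon atoms and one sulfur atom, with two carbon-carbon double bonds in the ring. The right side is an open chain, an isomer of the ring, with the same atoms and three double bonds along its length. In the ring, S3 is bonded to C4 and C9, and loss of S3-C4 places these two atoms of the former link at opposite ends of the chain. Along the chain from C4 to S3, C4-C6 rises to a double bond, C6-C8 drops to a single bond, C8-C2 rises to a double bond, C2-C9 drops to a single bond and S3-C9 rises to a double bond. C4 bears two methyl groups, and it is a saturated carbon on the left and an alkene carbon on the right. The formyl group stands on C2, whose double-bond partner is C9 on the left and C8 on the right. C6, C8 and C9 each bear one hydrogen atom. S3 bears no substituent, and on the right it is the terminal atom of the thiocarbonyl group. Neither side has a formal charge on any atom. The geometries, the harmonic frequencies and the energies all come from one level, B3LYP-D3(BJ)/def2-SVP in the gas phase; throughout this class one molecule becomes another; each reaction energy is the difference between the reactant and the product, each at its lowest located minimum: what the product side has, less what the reactant side has. In electronic energy the reaction energy is 12.9 kcal/mol, with zero-point energy 12.0 kcal/mol: this step's correction comes to -0.9 kcal/mol. Zero-point energy is what vibrations hold even at absolute zero; the number of molecules stays the same, so no free motion is traded for vibration: the correction comes from vibrations that have grown stiffer or softer. Across all classes, over 14,077 computed steps in which one molecule becomes another (none larger than 26 non-hydrogen atoms), the median correction is 0.0 kcal/mol, four in five from -0.9 kcal/mol to +1.8 kcal/mol; a step of an unknown class can go by its electronic reaction energy alone, give or take 1.8 kcal/mol. Within the class, over 290 counted steps, the correction has its median at -1.0 kcal/mol; -1.2 kcal/mol to -0.8 kcal/mol holds four of five; the step told here stands inside that range. The reaction energy with zero-point energy of a further step of this class is estimated by its electronic reaction energy less 1.0 kcal/mol, the margin being 0.2 kcal/mol (how far that range reaches from its median); it is the correction's spread that the margin measures: how accurate the reaction energy is at this level is another matter. Worked on this step, the rule by the count of molecules keeps 12.9 kcal/mol; computed: 12.0 kcal/mol; 0.9 kcal/mol apart, inside the count's margin of 1.8 kcal/mol. The class's rule, worked likewise: 12.9 kcal/mol less 1.0 kcal/mol gives 11.9 kcal/mol, 0.1 kcal/mol from the computed 12.0 kcal/mol, inside the class's margin of 0.2 kcal/mol; on this step the class's rule is the closer of the two.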